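`CC[N+:2](=[CH2:6])[O-:7].COC(OC)[C:1]#[CH:4]`

The forecaster thought first of a three-atom dipole running from C6 through N2 to O7 and meeting a triple bond. The step as drawn is `CC[N+:2](=[CH2:6])[O-:7].COC(OC)[C:1]#[CH:4]>>CC[N:2]1[CH2:6][CH:4]=[C:1](C(OC)OC)[O:7]1`. The step drawn here, read from left to right, is a 1,3-dipolar cycloaddition of a nitrone to an alkyne. Partner A is `[CH2:6]=[N+:2]([O-:7])CC`, which bears N2, C6 and O7, and partner B is `[CH:4]#[C:1]C(OC)OC`, which bears C1 and C4. In partner A, N2 carries an ethyl group and a formal positive charge, O7 carries a formal negative charge, and C6 is a methylene end joined to N2 by a double bond. In partner B, C4 is the terminal alkyne carbon with its hydrogen, and C1 carries the dimethoxymethyl group. Reading across the arrow, C6 becomes joined to C4 and O7 becomes joined to C1, so two bonds form. The product is a ring of five atoms, with N2, C6, C4, C1 and O7 in that sequence around it, and it carries no formal charges. C6-N2 drops to a single bond, and C4-C1, drawn triple on the left, is drawn double on the right. The ethyl group stays on N2 and the dimethoxymethyl group stays on C1, now a ring carbon next to O7.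

The forecaster reasoned that the linear alkyne carbons would have to bend on the way to the ring. The forecaster judged the dipole to be only weakly polarized, with an unsubstituted methylene end and an alkyl group on nitrogen. From these two points the forecaster inferred the height it would assign to the barrier above the complex of the two partners. For the geometry, the forecaster expected the carbon-carbon contact C6-C4 to be the shorter of the two forming bonds at the transition state. The forecaster thought of C1 as the less electrophilic alkyne carbon, and it expected O7-C1 to remain the longer contact. Both distances should still stand above their final single-bond values, so the forecaster pictured a central transition state.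

Turning to the calculation, what follows is electronic energy at ωB97M-V/def2-TZVP on geometries from B3LYP-D3(BJ)/def2-SVP in the gas phase, with each barrier counted from the complex of the two partners, wherever nothing else is named. The path runs in one stage. The frontier orbitals open the account: the calculation places the HOMO of partner A at -6.1 eV at B3LYP-D3(BJ)/def2-SVP and the LUMO of partner A at -0.7 eV at B3LYP-D3(BJ)/def2-SVP. Partner B has the HOMO of partner B at -7.5 eV at B3LYP-D3(BJ)/def2-SVP and the LUMO of partner B at 0.7 eV at B3LYP-D3(BJ)/def2-SVP. The gap from the HOMO of partner A to the LUMO of partner B at B3LYP-D3(BJ)/def2-SVP, 6.8 eV, and the gap from the HOMO of partner B to the LUMO of partner A at B3LYP-D3(BJ)/def2-SVP, 6.8 eV, are about the same.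

How high is the saddle point? The calculation gives a barrier of 16.5 kcal/mol at ωB97M-V/def2-TZVP//B3LYP-D3(BJ)/def2-SVP in the gas phase, in electronic energy, above the complex of the two partners. The blind forecast of 17.5 kcal/mol for the barrier in electronic energy above the complex of the two partners at ωB97M-V/def2-TZVP//B3LYP-D3(BJ)/def2-SVP in the gas phase proved 1.0 kcal/mol too high, which counts as a hit. Across the whole path the step has a reaction energy of -47.0 kcal/mol at ωB97M-V/def2-TZVP//B3LYP-D3(BJ)/def2-SVP in the gas phase, in electronic energy, between the minima at the two ends of the path.

How long are the two new contacts at that saddle point? The optimised structure has a C6-C4 distance of 2.18 Å at the transition state and a C6-C4 distance of 1.51 Å at the product end of the path. The blind forecast of 2.15 Å for C6-C4 at the transition state proved 0.03 Å too short, which counts as a hit. On the oxygen side of the ring stand an O7-C1 distance of 2.13 Å and an O7-C1 distance of 1.36 Å at the product end of the path. The blind forecast of 2.40 Å for O7-C1 at the transition state proved 0.27 Å too long.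

By bond order is meant the Wiberg bond order in the IAO basis, by charge the IAO charge, at B3LYP-D3(BJ)/def2-SVP. Four atoms carry the new bonds, and their charges can be traced along the path. On partner A the calculation has C6 with a charge of -0.27 e at the reactant end of the path and C6 with a charge of -0.19 e at the transition state. The oxygen of that partner shows O7 with a charge of -0.51 e at the reactant end of the path and O7 with a charge of -0.44 e at the transition state. The terminal carbon of partner B shows C4 with a charge of -0.22 e at the reactant end of the path and C4 with a charge of -0.25 e at the transition state. The carbon bearing the dimethoxymethyl group shows C1 with a charge of -0.03 e at the reactant end of the path and C1 with a charge of 0.00 e at the transition state. Between the partners, partner A has given up 0.04 e of charge at the transition state, and partner B has taken up 0.04 e of charge at the transition state.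

Inside the three-atom unit the saddle point has a C6-N2 bond order of 1.40 at the transition state and an N2-O7 bond order of 1.24. Along the alkyne carbons stands a C4-C1 bond order of 2.50. The new bonds at the same point show a C6-C4 bond order of 0.36 and an O7-C1 bond order of 0.30. How far have the new bonds come? C6-C4 has covered 35% of the way to its product bond order, and O7-C1 has covered 28% of the way to its product bond order. On average the two forming bonds stand at 31% of their change in bond order. The blind forecast that the transition state would be central does not hold: the saddle point is early.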